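Before anything is claimed about this reaction, what actually stands on the reacting atoms? One member as drawn is enough to begin: `C[Si](C)(C)C[c:6]1[n:7][n:3][cH:4][n:5][n:9]1.[CH:1]#[CH:10]>>C[Si](C)(C)C[C@:6]12[N:7]=[N:3][C@H:4]([N:5]=[N:9]1)[CH:10]=[CH:1]2`. The tetrazine ring holds six atoms, C6, N7, N3, C4, N5 and N9, and its two carbons lie opposite each other, each flanked by two ring nitrogens. C4 carries a hydrogen. C6 carries the group that changes from member to member: the variation sits directly on a reacting atom. The partner is acetylene, `[CH:1]#[CH:10]`, with one hydrogen on each of C1 and C10.

Which bonds must change? Two bonds form, C6-C1 and C4-C10, and they are the same two in all six members. In the product as drawn, C6 and C4 are joined by three links of two atoms each: N7 with N3, N9 with N5, and C1 with C10, each link a double bond.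

What differs, then, is the atom bound to C6, and the drawings sort the members by it into carbon, oxygen and bromine. The ethyl member `CCc1nncnn1` and the (trimethylsilyl)methyl member `C[Si](C)(C)Cc1nncnn1` hold a methylene carbon there, with silicon on that carbon in the second. The 3-pyridyl member `c1cncc(-c2nncnn2)c1` holds a ring carbon of a second six-membered ring. The methoxy member `COc1nncnn1` and the phenoxy member `c1ccc(Oc2nncnn2)cc1` hold an oxygen, which bears a methyl group in one and a phenyl ring in the other. The bromo member `Brc1nncnn1` holds the halogen itself.

What could one guess from these drawings, with no calculation at hand? The forecaster reasoned that the barrier would depend mainly on how the group on C6 changes the electron demand of the tetrazine. It reasoned that groups that withdraw density or extend conjugation would lower the empty orbital and the barrier, and that groups that push density into the ring would raise it. The forecaster expected that the bromo member would have the lowest barrier, because bromine should withdraw inductively and give up its lone pairs only weakly to such a ring. The forecaster expected that the 3-pyridyl member would come second, because a conjugated electron-poor ring should lower the empty orbital less sharply than the halogen. The forecaster thought that the ethyl member would come next as a mild donor. It reasoned that the (trimethylsilyl)methyl member would sit above ethyl, because its carbon-silicon bond should be a stronger donor. The forecaster judged that the two oxygen members would have the highest barriers, because each oxygen should pass a lone pair straight into the ring. The forecaster thought that the phenoxy oxygen would share its lone pair with its phenyl ring, and that the methoxy member would stand just above it.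

First the terms of every number that comes: unless something else is named, an energy here is an electronic energy at ωB97M-V/def2-TZVP on geometries from B3LYP-D3(BJ)/def2-SVP in the gas phase and a barrier is counted from the complex of the two partners.

A sceptic wants a second quantity to hold the barriers against, and the reaction energy is one. In rising order of the reaction energy in electronic energy between the minima at the two ends of the path at ωB97M-V/def2-TZVP//B3LYP-D3(BJ)/def2-SVP in the gas phase: the bromo member, -37.6 kcal/mol, and the ethyl member, -37.1 kcal/mol, about the same; the (trimethylsilyl)methyl member, -34.8 kcal/mol, and the 3-pyridyl member, -34.6 kcal/mol, about the same; the phenoxy member, -33.3 kcal/mol; the methoxy member, -29.6 kcal/mol.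

Does the barrier move with it? Across the series the barrier in electronic energy above the complex of the two partners at ωB97M-V/def2-TZVP//B3LYP-D3(BJ)/def2-SVP in the gas phase goes up as the reaction energy in electronic energy between the minima at the two ends of the path at ωB97M-V/def2-TZVP//B3LYP-D3(BJ)/def2-SVP in the gas phase goes up. A line through the 6 members gives the barrier in electronic energy above the complex of the two partners at ωB97M-V/def2-TZVP//B3LYP-D3(BJ)/def2-SVP in the gas phase a slope of 0.4 kcal/mol per kcal/mol against the reaction energy in electronic energy between the minima at the two ends of the path at ωB97M-V/def2-TZVP//B3LYP-D3(BJ)/def2-SVP in the gas phase, with r squared 0.75 and a scatter of 0.6 kcal/mol.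

Is that line worth anything? The check is to hold one member back and ask the line about it. A line against the reaction energy in electronic energy between the minima at the two ends of the path at ωB97M-V/def2-TZVP//B3LYP-D3(BJ)/def2-SVP in the gas phase that was fitted without the methoxy member puts the barrier in electronic energy above the complex of the two partners at ωB97M-V/def2-TZVP//B3LYP-D3(BJ)/def2-SVP in the gas phase of that member at 24.5 kcal/mol, which came out 0.8 kcal/mol too high.

That leaves the barriers themselves. How high is each one? The blind forecast that the barriers would rise in the order the bromo member, the 3-pyridyl member, the ethyl member, the (trimethylsilyl)methyl member, the phenoxy member and the methoxy member holds as far as the calculation tells them apart: in rising order of the barrier in electronic energy above the complex of the two partners at ωB97M-V/def2-TZVP//B3LYP-D3(BJ)/def2-SVP in the gas phase: the ethyl member, 20.9 kcal/mol, and the bromo member, 21.1 kcal/mol, and the 3-pyridyl member, 21.2 kcal/mol, and the (trimethylsilyl)methyl member, 21.7 kcal/mol, about the same; the phenoxy member, 23.6 kcal/mol, and the methoxy member, 23.7 kcal/mol, about the same.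

Does a lower barrier go with a lower reaction energy, pair by pair?

Among the six members, in every pair that differs in both, the lower barrier in electronic energy above the complex of the two partners at ωB97M-V/def2-TZVP//B3LYP-D3(BJ)/def2-SVP in the gas phase goes with the lower reaction energy between the minima at the two ends of the path.

Next comes the spread of the barriers across the series. The six members cover a range of 2.8 kcal/mol between the lowest and the highest value of the barrier in electronic energy above the complex of the two partners at ωB97M-V/def2-TZVP//B3LYP-D3(BJ)/def2-SVP in the gas phase in the series. Does that width hang on the energy method? The same six members cover a range of 3.1 kcal/mol between the lowest and the highest value of the barrier in electronic energy above the complex of the two partners at B3LYP-D3(BJ)/def2-SVP in the gas phase in the series.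

One question remains: how far have the bonds moved by the saddle point? The bond orders are of Wiberg's kind, in the IAO basis, at B3LYP-D3(BJ)/def2-SVP. The transition state is early in all six members. Take one case: the two forming bonds have made 31% of their change in bond order on average at the transition state of the ethyl member, and C4-C10 and C6-C1 are about equally far along at the transition state of the ethyl member. The phenoxy member can be read the same way: C4-C10 and C6-C1 are about equally far along at the transition state of the phenoxy member. The methoxy member needs its two bonds named singly: C6-C1 stands at 30% of its change in bond order at the transition state of the methoxy member, and C4-C10 stands at 35% of its change in bond order.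

How evenly do the bonds change? Evenness has its own measure, and the ethyl member comes to a synchronicity of 0.98 at the transition state of the ethyl member. Beside it stand a synchronicity of 0.90 at the transition state of the 3-pyridyl member and a synchronicity of 0.91 at the transition state of the methoxy member.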